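Bonds to track in `c1ccc(C)c(N(C(=O)CCl)[C:3](=[CH2:6])c2ccc(OC)cc2)c1C.[C:2](C)(C)C>>c1cc([C:3](N(C(=O)CCl)c2c(C)cccc2C)[CH2:6][C:2](C)(C)C)ccc1OC`: C6-C2 forms, and C6-C3 drops to a single bond. No drawn bond breaks. The change drawn is an addition of a carbon radical to the methylene end of a vinyl arene.

What sits on these atoms? C2 is the radical carbon of the tert-butyl radical and carries three methyl groups. C6 is a bare methylene carbon with two hydrogens. C3, its neighbour, carries a para-methoxyphenyl ring and an amide nitrogen; that nitrogen bears a chloroacetyl group and a phenyl ring with a methyl group on each ortho carbon. In the product, C3 is the radical carbon with the same two substituents, and C6 links it to the new tert-butyl group.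

Open questions for later me: how close do C6 and C2 come at the transition state? How much does C6-C3 stretch there? How high does the barrier lie, and what is the energy of the step overall?

The reactant has C6-C3 measuring 1.33 Å at the path's reactant end. The transition state has C6-C2 of length 2.32 Å in the transition structure and a C6-C3 distance of 1.36 Å in the transition structure. In the product the calculation gives C6-C2 at 1.56 Å at the end of the path and a C6-C3 distance of 1.50 Å at the path's product end.

Now the energies: gas-phase free energy (298 K, 1 atm, low modes after Grimme) is meant, counted from the complex of both partners. Both energies and geometries stem from OrbMol v2 (a neural network potential). The substrate and the tert-butyl radical face a barrier of 8.4 kcal/mol. The step as drawn comes with a -20.8 kcal/mol reaction energy, from the first minimum to the last. A single conformer and arrangement of the partners was followed, and a lower one is not ruled out. The potential mimics ωB97M-V with def2-TZVPD.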